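`COC(=O)c1ccc(/[N:9]=[CH:4]/[O:2][C:8](C)=O)cc1`

In the reactant, N9 carries an aryl ring with a methyl ester at the position para to it, and N9 is doubly bonded to C4, which bears one hydrogen and the oxygen O2. O2 is bonded in turn to C8, the carbon of an acetyl group. The reaction as drawn is `COC(=O)c1ccc(/[N:9]=[CH:4]/[O:2][C:8](C)=O)cc1>>COC(=O)c1ccc([N:9]([CH:4]=[O:2])[C:8](C)=O)cc1`. The step drawn here, read from left to right, is a Mumm rearrangement.

The reactant has two neighbours on N9, the ring carbon and C4, and two neighbours on O2, C4 and C8. C8 is a carbonyl carbon: it is doubly bonded to an unlabelled oxygen and singly bonded to a methyl group and to O2. The product is an imide and an isomer of the reactant, and neither side carries a formal charge. In the product, N9 has three neighbours, each held by a single bond: the ring carbon, C4 and C8. The new bond on the product side is N9-C8, and the bond that is gone is O2-C8. C8 passes from O2 to N9 and takes its methyl group and its carbonyl oxygen with it. The two atoms between which it passes, O2 and N9, are bonded to C4 on both sides of the arrow. C4-O2 rises to a double bond, and C4-N9 drops to a single bond. C4, with its hydrogen, ends as the carbon of a formyl group on N9, and O2 is the oxygen of that formyl group.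

One set of geometries, optimised at B3LYP-D3(BJ)/def2-SVP, serves both levels; all energies are electronic energies in the gas phase; reaction energies are differences between the reactant and the product, each at its lowest located minimum. This step's reaction energy reads -11.5 kcal/mol at B3LYP-D3(BJ)/def2-SVP and -9.5 kcal/mol at B3LYP-D3(BJ)/def2-TZVP: the reaction energy shifts by +2.0 kcal/mol. In this class, with 147 steps counted, the shift has its median at +2.1 kcal/mol; +1.2 kcal/mol to +2.8 kcal/mol holds eight of ten; this step, one of those counted, lies inside that span. On a further step of the class, the estimate of the reaction energy at B3LYP-D3(BJ)/def2-TZVP is the value at B3LYP-D3(BJ)/def2-SVP plus 2.1 kcal/mol, allowing 0.9 kcal/mol, that span's farthest reach from its median; such a margin covers the move from one level to the other and says nothing of the error left at the second. Worked on this step, -11.5 kcal/mol plus 2.1 kcal/mol makes -9.4 kcal/mol; the value computed at B3LYP-D3(BJ)/def2-TZVP is -9.5 kcal/mol, a gap of 0.1 kcal/mol, inside the margin.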